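`Brc1ccc([C@@H:6]2[CH:2]=[CH:5][O:3]2)cc1`

Notes to self, starting from the drawing: C6 carries a para-bromophenyl group and one hydrogen, C2 and C5 carry one hydrogen each, and O3 has no substituent at all. The reactant is `Brc1ccc([C@@H]2C=CO2)cc1`, and with labels it reads `Brc1ccc([C@@H:6]2[CH:2]=[CH:5][O:3]2)cc1`. Its small ring has four members, three carbons and one oxygen, and holds one carbon-carbon double bond. Going round with labels: C6 is joined to C2, C2 to C5 by the double bond, C5 to O3, and O3 back to C6. The benzene ring is attached directly to C6, the one saturated ring carbon and the stereocentre of the molecule. The bromine stands para to that attachment and is joined to none of the reacting atoms.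

The product is `O=C/C=C\c1ccc(Br)cc1`, labelled `Brc1ccc(/[CH:6]=[CH:2]\[CH:5]=[O:3])cc1`, and the whole change is `Brc1ccc([C@@H:6]2[CH:2]=[CH:5][O:3]2)cc1>>Brc1ccc(/[CH:6]=[CH:2]\[CH:5]=[O:3])cc1`. In this one step O3-C6 breaks, O3-C5 rises to a double bond, C2-C6 rises to a double bond and C5-C2 drops to a single bond. The ring is gone, and an open chain of three carbons is left, capped by the oxygen.

Now to where everything ends up. C5 is the aldehyde carbon, keeping its hydrogen, and O3 is the carbonyl oxygen. C6 keeps the para-bromophenyl group and its hydrogen, and it is now an alkene carbon and no longer a stereocentre. C2 keeps its hydrogen and links the alkene to the aldehyde. As drawn, the aryl group on C6 and the aldehyde carbon C5 stand on the same side of the new double bond, the cis arrangement. The bromine and the benzene ring keep all their connections.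

For this reaction's class there is a card, counted over 30 reactions that we computed ourselves; as drawn, each is a four-electron ring opening of a 2H-oxete, and each has a path that joins its two ends; all of them are computed here along the path that forms the new stereogenic double bond in the (Z) form, and have an aryl or hetaryl group as their varied group. Energies are electronic energies at ωB97M-V/def2-TZVP//B3LYP-D3(BJ)/def2-SVP in the gas phase; a barrier counts from the minimum at the reactant end of the path. The card's median barrier is 29.4 kcal/mol, and eight of ten of its barriers lie between 26.4 kcal/mol and 31.3 kcal/mol. Tried on its own members, each left out in turn, the median of the others misses the calculated barrier by 1.8 kcal/mol on the mean; 53% of these estimates lie within two kcal/mol. The card's estimate for this reaction, made without it, comes to 29.5 kcal/mol. The calculation gives a barrier of 29.3 kcal/mol. Against the card's middle eight tenths this barrier lies inside the span. The estimate is 0.2 kcal/mol too high; this miss is smaller than the card's mean error, 1.8 kcal/mol. At the saddle point, O3-C6 measures 2.04 Å to 2.08 Å in eight of ten of the card's reactions, 2.06 Å by the card's estimate and 2.08 Å in the calculation. By how far its bonds have changed, this is a central transition state.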